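The reaction `F[C:7]([CH:9]=[CH2:1])=[CH2:6].c1cncc(C[CH:3]=[O:5])c1>>F[C:7]1=[CH:9][CH2:1][O:5][C@@H:3](Cc2cccnc2)[CH2:6]1` joins a diene to the aldehyde `[O:5]=[CH:3]Cc1cccnc1`, whose carbonyl carbon C3 carries a methylene link to a pyridine ring. In this fluoro member a fluorine sits on C7, an inner carbon of the diene. In the trifluoromethyl member, built on the diene `[CH2:1]=[CH:9][C:7](=[CH2:6])C(F)(F)F`, a trifluoromethyl group sits on that same atom, and the aldehyde stays as it is. Two bonds form, C6-C3 and C1-O5, and the product is a ring of six atoms that contains O5. C7 takes part in neither new bond. The varied group therefore stands next to C6, a carbon that gains a bond, and two bonds from C1, the carbon that gains the other. In the drawn product C6-C7 and C1-C9 drop to single bonds, C7-C9 rises to a double bond, and C3-O5 drops to a single bond.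

What does exchanging the fluorine for the trifluoromethyl group do to the barrier? How does each new bond stand at the transition state, and where does the step end? Energies are given in electronic energy at ωB97M-V/def2-TZVP//B3LYP-D3(BJ)/def2-SVP in the gas phase and a barrier is counted from the separated molecules, unless something else is named. In the calculation, from the fluoro member to the trifluoromethyl member the barrier in electronic energy above the separated molecules at ωB97M-V/def2-TZVP//B3LYP-D3(BJ)/def2-SVP in the gas phase goes up by 1.3 kcal/mol, from 22.5 kcal/mol to 23.8 kcal/mol.

Now the two transition states. Bond orders are Wiberg bond orders in the IAO basis, at B3LYP-D3(BJ)/def2-SVP. The reacting atoms form a ring of six atoms at each transition state, and each is endo. C6, one end of C6-C3, is bonded directly to the carbon that bears the varied group. How long is this forming bond? C6-C3 at the transition state of the trifluoromethyl member, 2.09 Å, is longer than that bond at the transition state of the fluoro member, 2.05 Å. And what of C1-O5, the bond that ties the diene to the carbonyl oxygen? C1-O5 at the transition state of the trifluoromethyl member, 1.98 Å, is shorter than that bond at the transition state of the fluoro member, 2.02 Å. How far has each bond come on its way? The two members are about the same in the share of its change in bond order that C6-C3 has made and the share of its change in bond order that C1-O5 has made, all at the transition state, and the transition state is central in both members.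

Where does each path end, once the ring is closed? For the two products, the reaction energy in electronic energy between the separate, relaxed molecules of the two sides at ωB97M-V/def2-TZVP//B3LYP-D3(BJ)/def2-SVP in the gas phase for the trifluoromethyl member, -32.3 kcal/mol, is lower than that for the fluoro member, -29.0 kcal/mol. A second pair of computed barriers closes the comparison: the barrier in electronic energy above the separated molecules at B3LYP-D3(BJ)/def2-SVP in the gas phase for the fluoro member, 16.3 kcal/mol, and that for the trifluoromethyl member, 16.6 kcal/mol, are about the same.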